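Notes to self, so I can rebuild this later from the drawing alone: `O=c1o[cH:7][cH:2][cH:5][c:9]1C(F)(F)F.Br[C:8]#[CH:1]>>O=C1O[C@@H:7]2[CH:2]=[CH:5][C@@:9]1(C(F)(F)F)[C:8](Br)=[CH:1]2`.

The forecaster thought at once of the pyranone ring as the four-carbon diene, with the bromoalkyne as the two-carbon dienophile.

The step drawn here, read from left to right, is a Diels-Alder reaction of a 2-pyrone with an alkyne.

Partner A is `O=c1o[cH:7][cH:2][cH:5][c:9]1C(F)(F)F`, which bears C2, C5, C7 and C9, and partner B is `[CH:1]#[C:8]Br`, which bears C1 and C8.

Reading off the drawing: C7 sits next to the ring oxygen, C9 bears the trifluoromethyl group and stands next to the carbonyl carbon, C8 bears the bromine, and C1 bears a hydrogen. Two bonds form, C9-C8 and C7-C1. The carbonyl carbon and the ring oxygen end up as a bridge between C9 and C7. C5-C2 rises to a double bond, and C8-C1 is drawn as a double bond in the product.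

What should the barrier look like? The forecaster reasoned that partner A would pay a price in delocalization energy to reach its reacting shape. It reasoned too that the trifluoromethyl group on C9 would pull electron density out of the diene and weaken its normal donor role. Partner B was thought to be only weakly activated by its bromine. It argued that the bending of an alkyne should cost energy as well. The forecaster concluded that these costs should stack up into the barrier.

And the two new contacts? The forecaster expected them to differ in length. It reasoned that an inductive mismatch between C9 and C8 would push that contact out to a longer distance. The forecaster expected C7-C1 to be the shorter contact, with the ring oxygen donating into C7 and a lightly substituted carbon on that side. The forecaster reasoned that moderate advance on one side, less on the other and moderate exothermicity should place the transition state near the middle of the path.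

What follows is enthalpy at ωB97M-V/def2-TZVP on geometries from B3LYP-D3(BJ)/def2-SVP in the gas phase wherever nothing else is named, with each barrier counted from the separated molecules. The path runs in one stage. The step as a whole comes with a reaction energy of -39.7 kcal/mol in enthalpy between the separate, relaxed molecules of the two sides at ωB97M-V/def2-TZVP//B3LYP-D3(BJ)/def2-SVP in the gas phase.

Now the partners on their own. Partner A has the HOMO of partner A at -7.3 eV at B3LYP-D3(BJ)/def2-SVP and the LUMO of partner A at -2.5 eV at B3LYP-D3(BJ)/def2-SVP. Partner B has the HOMO of partner B at -7.4 eV at B3LYP-D3(BJ)/def2-SVP and the LUMO of partner B at 0.0 eV at B3LYP-D3(BJ)/def2-SVP. The gap from the HOMO of partner A to the LUMO of partner B at B3LYP-D3(BJ)/def2-SVP, 7.3 eV, is larger than the gap from the HOMO of partner B to the LUMO of partner A at B3LYP-D3(BJ)/def2-SVP, 4.9 eV.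

What does it cost each molecule to reach the transition state? Partner A needs 19.0 kcal/mol of electronic energy to distort partner A into its transition-state shape at B3LYP-D3(BJ)/def2-SVP in the gas phase. Partner B needs 16.5 kcal/mol of electronic energy to distort partner B into its transition-state shape at B3LYP-D3(BJ)/def2-SVP in the gas phase. Against these costs stands an electronic interaction energy of -15.0 kcal/mol between the two distorted partners at the transition state at B3LYP-D3(BJ)/def2-SVP in the gas phase. The 19.0 kcal/mol of electronic energy to distort partner A, the 16.5 kcal/mol of electronic energy to distort partner B and the electronic interaction energy of -15.0 kcal/mol between them add up to the barrier of 20.5 kcal/mol in electronic energy above the separated molecules at B3LYP-D3(BJ)/def2-SVP in the gas phase. Switching to enthalpy, the calculation arrives at a barrier in enthalpy above the separated molecules at ωB97M-V/def2-TZVP//B3LYP-D3(BJ)/def2-SVP in the gas phase that comes to 25.7 kcal/mol. The blind forecast of 27.0 kcal/mol for the barrier in enthalpy above the separated molecules at ωB97M-V/def2-TZVP//B3LYP-D3(BJ)/def2-SVP in the gas phase was 1.3 kcal/mol too high, which counts as a hit.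

On to the saddle point itself. The optimised structure has a C9-C8 distance of 2.52 Å at the transition state. The forecast of 2.45 Å for C9-C8 was 0.07 Å too short, which counts as a hit. On the oxygen side of the ring, the saddle point has a C7-C1 distance of 2.08 Å. The forecast of 2.15 Å for C7-C1 was 0.07 Å too long, which counts as a hit. For scale, the product carries a C9-C8 distance of 1.54 Å at the product end of the path and a C7-C1 distance of 1.52 Å.

By bond order is meant the Wiberg bond order in the IAO basis, by charge the IAO charge, at B3LYP-D3(BJ)/def2-SVP. The new contacts show C9-C8 with a bond order of 0.23 at the transition state and C7-C1 with a bond order of 0.40. Inside the ring of partner A, the calculation has C5-C2 with a bond order of 1.45, C9-C5 with a bond order of 1.41 and C2-C7 with a bond order of 1.33. The alkyne pair shows C8-C1 with a bond order of 2.42. The two molecules stand with a net charge of 0.00 e on partner A at the transition state and a net charge of 0.00 e on partner B at the transition state. At the transition state, C7-C1 is further along than C9-C8. C9-C8 has covered 24% of the way to its product bond order at the transition state, and C7-C1 has covered 40% of the way to its product bond order. The two forming bonds have made 32% of their change in bond order on average. For the place of the transition state on the path, the blind forecast that the transition state would be central does not hold: the transition state is early.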